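A: Shown `c1(C2(/C=C/C(=C/[C@:11]([NH2+:2]CCC)(OCC(F)(F)F)[O-:1])C)OCCO2)cc2C(C)(C)CCC(c2cc1C)(C)C.[nH:4]1cccc[c:7]1=[O:8]>>C1(c2c(C(CC1)(C)C)cc(c(C)c2)C1(OCCO1)/C=C/C(C)=C/[C@:11]([OH:1])([NH:2]CCC)OCC(F)(F)F)(C)C.[OH:8][c:7]1[n:4]cccc1`, the forecaster thought that the pyridone would bridge the two charged ends of the substrate. The change drawn is a proton relay via 2-pyridone that turns a zwitterionic tetrahedral adduct into the neutral one.

B: What would make that cheap?

A: The forecaster reasoned that charge separation across a single carbon would be very costly. It judged that O1 would remain a strong base despite the trifluoroethoxy group on C11. It also thought the proton on the pyridone nitrogen fairly acidic.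

B: And the proton on the other side?

A: The forecaster reasoned that the carbonyl oxygen O8 would gain basicity as soon as the ring nitrogen lost H4.

B: What would all that mean for the climb?

A: The forecaster assumed that two strong charge-assisted contacts would hold the partners together in the reactant. It reasoned that the heavy atoms would then need little reorganisation. It expected the step to cost little for that reason.

B: And the transition state, as it pictured it?

A: The forecaster pictured two unequal proton transfers. It thought the transfer of H4 to O1 the more strongly driven one. It expected that transfer to run ahead, with the O1-H4 bond nearly made at the saddle point.

B: And the other proton?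

A: It expected H2 to be shared between N2 and O8 but to sit closer to N2. The forming H2-O8 distance should stay noticeably longer than O1-H4.

B: What stands behind the numbers?

A: The energies and geometries were produced by a neural network potential named OrbMol v2. Throughout, barriers count from the minimum at the start of the path, as gas-phase electronic energy; at the start of the path the molecules form a single complex.

B: What is the barrier?

A: The calculation returns a barrier that comes to 4.4 kcal/mol. The blind forecast of 3.0 kcal/mol for the barrier was 1.4 kcal/mol too low. The start is one located arrangement of the partners, in one conformer, which need not be the lowest.

B: And the energy of the step overall?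

A: That comes to a -3.1 kcal/mol reaction energy from one end of the path to the other, with the products together as one complex.

B: Now the geometry. What do the bonds that break look like in the reactant?

A: The reactant shows N4-H4 measuring 1.05 Å in the path's first minimum and N2-H2 measuring 1.04 Å in the path's first minimum.

B: And N2-H2 and N4-H4 at the saddle point?

A: N2-H2 in the transition state, 1.11 Å, is shorter than N4-H4, 1.35 Å.

B: How far have they changed in bonding terms?

A: GFN2-xTB yielded the Wiberg bond orders. The computed structure has an N2-H2 bond order of 0.68 in the transition structure and an N4-H4 bond order of 0.36.

B: What of C11-O1 and O8-C7?

A: The same structure has a C11-O1 bond order of 1.12 and an O8-C7 bond order of 1.38.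

B: Take O1-H4.

A: The neutral adduct has O1-H4 at 0.99 Å at the path's end. The saddle point carries an O1-H4 bond order of 0.51 in the transition structure and O1-H4 measuring 1.15 Å in the transition structure. The guess of 1.12 Å for O1-H4 came out 0.03 Å too short.

B: And H2-O8?

A: The ring product has H2-O8 of length 1.00 Å at the path's product end. The saddle point carries an H2-O8 bond order of 0.21 at the saddle point and H2-O8 measuring 1.46 Å in the transition state. The forecast of 1.38 Å for H2-O8 lay 0.08 Å too short. The potential mimics ωB97M-V in def2-TZVPD. To agree with DFT on steps of this kind, the energy of the saddle point was lowered by three tenths of a kcal/mol. The electronic energies contain no zero-point energy, while a hydrogen moves in this step.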